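Question: from the structures alone, how high is the barrier, and how does the transition state look, when `C[CH-]/[NH+]=N\C` and `CC` combine to give `CCC(C)NNC`?

The forecaster's first thought was that a three-atom dipole would insert into a bond between carbon and hydrogen that has no group to help it. The forecaster pictured the hydrogen and the carbon fragment being delivered to the two ends of the dipole in one transition state. The forecaster reasoned that ethane offers nothing to steady a developing charge at its carbon, so that the bond to the hydrogen should be stretched considerably before nitrogen could take it. The new bond from nitrogen to hydrogen was expected to be partly made at that point. The forecaster argued that the product would gain two strong single bonds and shed a high-energy dipole, and that this release of energy should pull the transition state toward the reactants. The forecaster thought that the inertness of the alkane would push it back, so that the transition state should be central. A cyclic arrangement that has to break such a bond was expected to be demanding, and the forecaster concluded that the barrier would be high.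

Now the structures as drawn, with labels: `C/[N:1]=[NH+:4]\[CH-:9]C.C[CH3:2]>>C[NH:1][NH:4][CH:9](C)[CH2:2]C`. In the dipole, C9 bears the formal negative charge, N4 the formal positive charge, and N1 is the other end, with a methyl group on it. In ethane, C2 carries H2. Between the reactants and the product, C9-C2 forms, N1-H2 forms and C2-H2 breaks. The reacting atoms C9, N4, N1, H2 and C2 make up a ring of five atoms at the transition state. The product is one molecule in which N4 and N1 are joined by a single bond.

The geometry comes next. The calculation gives 2.53 Å for C9-C2 and 1.25 Å for N1-H2 and 1.47 Å for C2-H2 at the transition state. A word on terms: by bond order is meant the Wiberg bond order in the IAO basis, by charge the IAO charge, at B3LYP-D3(BJ)/def2-SVP on the data set's geometries. For the hydrogen between its two partners the calculation gives an N1-H2 bond order of 0.51 at the transition state and a C2-H2 bond order of 0.43. For the carbon-carbon contact it gives a C9-C2 bond order of 0.33. On how far each has come: N1-H2 has made 56% of its change in bond order, and C2-H2 has made 56% of its change in bond order. For the third bond, C9-C2 has made 34% of its change in bond order. Over all three, on average the three forming and breaking bonds stand at 49% of their change in bond order. The calculation also puts a charge of -0.45 e on C2 and a charge of 0.17 e on H2.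

The energies need a convention: barriers are counted from the separate reactants, each as the data set optimised it on its own; unless something else is named they are given in electronic energy, in the gas phase, at B3LYP-D3/TZVP. The energies are the RGD1 data set's own, at B3LYP-D3/TZVP; the set assigned the saddle point to this reaction with a trained classifier and reports no path followed from it at a DFT level; bond orders and charges are ours, at B3LYP-D3(BJ)/def2-SVP on the data set's geometries. For the insertion the calculation gives a 42.9 kcal/mol barrier in electronic energy at B3LYP-D3/TZVP in the gas phase (above the separate reactants, each as the data set optimised it on its own). Between the two sides it gives a reaction energy in electronic energy at B3LYP-D3/TZVP in the gas phase (between the molecules of the two sides, each as the data set optimised it on its own) that comes to -26.0 kcal/mol. For the back reaction it gives a reverse barrier of 68.9 kcal/mol in electronic energy at B3LYP-D3/TZVP in the gas phase (above the product as the data set optimised it on its own).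

The verdicts come item by item. On the barrier: the blind forecast of 44.0 kcal/mol for the barrier in electronic energy at B3LYP-D3/TZVP in the gas phase (above the separate reactants, each as the data set optimised it on its own) was 1.1 kcal/mol too high, which counts as a hit. On the position of the transition state: the blind forecast that the transition state would be central holds: the saddle point is central. On the forming bond to hydrogen: the blind forecast of 1.35 Å for N1-H2 at the transition state was 0.10 Å too long, which counts as a hit. On the breaking bond to hydrogen: the forecast of 1.38 Å for C2-H2 was 0.09 Å too short, which counts as a hit.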